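`C[N:8]1[C:9](=[O:3])[C:2](=O)[CH:1]=[C:5]1c1ccc([N+](=O)[O-])cc1`

The bonds to settle are N8-C9, C9-C2, N8-C5, C9-O3, C2-C1 and C1-C5, in this reaction: `C[N:8]1[C:9](=[O:3])[C:2](=O)[CH:1]=[C:5]1c1ccc([N+](=O)[O-])cc1>>C/[N:8]=[C:5](\c1ccc([N+](=O)[O-])cc1)[CH:1]=[C:2]=O.[C-:9]#[O+:3]`.

The step drawn here, read from left to right, is a loss of carbon monoxide from a pyrrole-2,3-dione to an imidoylketene.

What is the reactant? `C[N:8]1[C:9](=[O:3])[C:2](=O)[CH:1]=[C:5]1c1ccc([N+](=O)[O-])cc1` is a five-membered ring of one nitrogen and four carbons. Going round it, the atoms are N8, C9, C2, C1 and C5, and C5 is bonded back to N8. N8 carries a methyl group. C9 is an amide carbonyl carbon, double-bonded to O3. C2 is a ketone carbonyl carbon, bonded directly to C9. C1 carries the one hydrogen of the ring and is double-bonded to C5. C5 carries a para-nitrophenyl group.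

Which bonds are lost? N8-C9 breaks and C9-C2 breaks. These are the two single bonds that hold C9 in the ring. C9 and O3 end as a separate molecule, `[C-]#[O+]`, and the ring is open.

Does any pair of atoms on the list start apart? Each pair is already bonded in the reactant, and what is made here is bond order. C9-O3 rises to a triple bond, drawn with a formal minus charge on C9 and a formal plus charge on O3. N8-C5 rises to a double bond. C2-C1 rises to a double bond. C1-C5 drops to a single bond.

Which groups stand outside the change? The methyl group, the hydrogen on C1 and the para-nitrophenyl group appear in no changing bond.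

What is new in the open chain `C/[N:8]=[C:5](/[CH:1]=[C:2]=O)c1ccc([N+](=O)[O-])cc1`? It holds an imine unit at N8 and C5 and a ketene unit at C1 and C2, joined through C1-C5. C2 now bears two double bonds, one to C1 and one to its oxygen.

Both barriers count from the reactant at its lowest located minimum, at B3LYP-D3(BJ)/def2-SVP, with geometries and harmonic frequencies of that level, as an ideal gas at 298.15 K and 1 atm; in this class one molecule passes through the saddle point.

From electronic to Gibbs free energy a barrier adds three changes: zero-point energy, thermal enthalpy, and entropy times minus the temperature.

This reaction's barrier: 44.6 kcal/mol in electronic energy, 39.7 kcal/mol in free energy; the correction is -4.9 kcal/mol.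

One molecule keeps its translation and nearly all its rotation: the entropy term alone comes to -2.2 kcal/mol.

In the 176 reactions counted for this class the median correction is -4.8 kcal/mol, four in five from -5.5 kcal/mol to -4.2 kcal/mol; here it lies inside that range.

Among these reactions a correction of -4.8 kcal/mol brought the electronic barrier to the one in free energy, within a margin of 0.7 kcal/mol, in at least four cases in five.

What the median correction gives here, 39.8 kcal/mol, misses the computed 39.7 kcal/mol by 0.1 kcal/mol: inside the margin.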